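`CC(=O)c1ccc([C:1]2=[CH:6][C@H:9]3O[C@@H:4]2[CH:5]=[CH:8]3)cc1`

Can you take me through this step, from its structures to its barrier?

Start with what the drawing puts on the reacting atoms. C1 carries a phenyl ring with an acetyl group at its para position, and that aryl ring is the sole substituent of the bicycle. C6, next to C1, carries one hydrogen; so do the bridgeheads C4 and C9, and so do C5 and C8. Here is the step as drawn: `CC(=O)c1ccc([C:1]2=[CH:6][C@H:9]3O[C@@H:4]2[CH:5]=[CH:8]3)cc1>>CC(=O)c1ccc(-[c:1]2[cH:6][cH:9]o[cH:4]2)cc1.[CH:8]#[CH:5]`. As drawn, from left to right, this step is a retro-Diels-Alder loss of an alkyne from a 7-oxanorbornadiene to a furan.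

Now read the reactant, `CC(=O)c1ccc([C:1]2=[CH:6][C@@H:9]3[CH:8]=[CH:5][C@H:4]2O3)cc1`, bond by bond. Its six ring carbons form one six-membered ring, and a single oxygen bridges two of them. That oxygen joins the bridgeheads C4 and C9. Two carbon bridges link those bridgeheads as well: C1 and C6 on one side, joined by a double bond, and C5 and C8 on the other, also joined by a double bond. C4 is bonded to C1 and C5, and C9 is bonded to C6 and C8.

Two bonds break, C9-C8 and C4-C5. They are the single bonds that tie the bridge of C5 and C8 to the bridgeheads. C5-C8 rises to a triple bond, and each of its carbons keeps its hydrogen: this is the departing alkyne, `C#C`. The ring that remains holds the oxygen, C4, C1, C6 and C9. In it, C9-C6 rises to a double bond, C1-C4 rises to a double bond, and C6-C1 drops to a single bond. In the furan `CC(=O)c1ccc(-[c:1]2[cH:6][cH:9]o[cH:4]2)cc1`, C4 and C9 stand beside the oxygen and each bears one hydrogen, C6 bears one hydrogen, and C1 bears the aryl ring.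

On geometries from B3LYP-D3(BJ)/def2-SVP throughout: electronic energies in the gas phase, with barriers from the reactant at its lowest located minimum. 37.2 kcal/mol at B3LYP/def2-SVP, 36.9 kcal/mol at B3LYP-D3(BJ)/def2-SVP: this step's barrier moves by -0.3 kcal/mol between the two. That move has a median of -0.1 kcal/mol in its class (153 steps computed alike) and runs from -0.5 kcal/mol to +0.7 kcal/mol in eight of ten: this step lies inside that span. Between B3LYP/def2-SVP and B3LYP-D3(BJ)/def2-SVP the class's median move is small, -0.1 kcal/mol: on a next step of this class computed alike it is the allowance that counts: 0.8 kcal/mol around the barrier at B3LYP/def2-SVP with the median added, as in eight of ten or more of these steps. Held against this step: the sum, 37.1 kcal/mol, lies 0.2 kcal/mol from the barrier at B3LYP-D3(BJ)/def2-SVP, 36.9 kcal/mol: inside the allowance.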